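A: On seeing the structures, the forecaster thought of a single cyclic shift through a ring of six reacting atoms. The reactant is `CCOC(=O)/[CH:2]=[CH:9]/[CH2:1][O:3][C:6](OC)=[CH2:4]` and the product is `CCOC(=O)[C@@H:2]([CH2:4][C:6](OC)=[O:3])[CH:9]=[CH2:1]`.

B: Read the drawing out for me. Which bonds have to change?

A: C4-C2 forms and O3-C1 breaks. C6-O3 rises to a double bond, and so does C1-C9. C4-C6 drops to a single bond, and C9-C2 does likewise. The six atoms are arranged as a chair, with the ethyl ester's carbonyl group s-cis to the reacting C9-C2 double bond.

B: Which groups sit on the ring atoms?

A: C6 carries a methoxy group and C2 carries the ethyl ester group.

B: What did the forecaster make of the methoxy group?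

A: The forecaster reasoned that it pushes electron density into the double bond at C4 and that this should bring the barrier down. The forecaster argued that the ester group on the alkene would be complementary to that end and should steady a partial separation of charge. It reasoned that the alkene would give up its conjugation with the ester, which should take back part of that help.

B: And the geometry at the saddle point?

A: The forecaster pictured a forming bond that would still be long. It thought that the breaking bond would have started to stretch. The forecaster judged that the changes in bond order would be roughly balanced, so it expected a central transition state.

B: Then to the optimised saddle point. How long is the forming bond?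

A: The optimised structure has C4-C2 at 2.47 Å at the transition state, against C4-C2 at 1.55 Å at the product end of the path. The blind forecast of 2.25 Å for C4-C2 at the transition state came out 0.22 Å too short.

B: What about the bond to oxygen?

A: That bond starts with O3-C1 at 1.43 Å at the reactant end of the path and the saddle point shows O3-C1 at 1.86 Å at the transition state. For this length, the forecast of 2.05 Å for O3-C1 came out 0.19 Å too long.

B: Lengths are one gauge. How are bond orders defined here?

A: A word on definitions: the charges are IAO charges and the bond orders are of Wiberg's kind, in the IAO basis, at B3LYP-D3(BJ)/def2-SVP. The saddle point carries a C4-C2 bond order of 0.24 at the transition state and an O3-C1 bond order of 0.48.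

B: Do the four other bonds of the ring move as well?

A: Yes. The calculation finds a C6-O3 bond order of 1.32 and a C1-C9 bond order of 1.32. Beside them stand a C4-C6 bond order of 1.48 and a C9-C2 bond order of 1.55.

B: How far along is each of the two main bonds?

A: In terms of progress, C4-C2 has covered 24% of the way to its product bond order, and O3-C1 has covered 48% of the way to its product bond order. As for the sequence, along the path C4-C2 lags behind O3-C1, and the path has a single stage.

B: And the two averaged?

A: On average the two forming and breaking bonds stand at 36% of their change in bond order at the transition state. On where the saddle point lies along the path, the blind forecast that the transition state would be central does not hold: the saddle point is early.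

B: Do the charges shift?

A: At the carbon end there is -0.39 e on C4 at the reactant end of the path and -0.35 e on C4 at the transition state. The oxygen has -0.37 e on O3 at the reactant end of the path and -0.42 e on O3 at the transition state.

B: Now the energies. By which convention?

A: Throughout, energies are given in free energy (low modes after Grimme, 1 M) at M06-2X/def2-TZVP//B3LYP-D3(BJ)/def2-SVP in the gas phase, unless something else is named, and a barrier is counted from the reactant at its lowest located minimum. Across the step the computed result is a reaction energy of -31.9 kcal/mol in free energy (low modes after Grimme, 1 M) between the separate, relaxed molecules of the two sides at M06-2X/def2-TZVP//B3LYP-D3(BJ)/def2-SVP in the gas phase.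

B: Does a surrounding medium touch the barrier?

A: For the continuum tests, going from the gas phase to the SMD (solvation model based on density) continuum model of acetonitrile at B3LYP-D3(BJ)/def2-SVP, in electronic energy, moves the barrier, counted from the reactant at its lowest located minimum, by 0.1 kcal/mol, which counts as about the same. Likewise going from the gas phase to the SMD (solvation model based on density) continuum model of toluene at B3LYP-D3(BJ)/def2-SVP, in electronic energy, moves the barrier, counted from the reactant at its lowest located minimum, by 0.0 kcal/mol, which counts as about the same.

B: How high is the barrier itself, and how does it vary among the functionals?

A: Among the functionals, the barrier in free energy (low modes after Grimme, 1 M) above the reactant at its lowest located minimum in the gas phase, always with the saddle point and the minima on both sides as optimised at B3LYP-D3(BJ)/def2-SVP, comes to 19.4 kcal/mol at B3LYP-D3(BJ)/def2-SVP, 20.4 kcal/mol at B3LYP/6-31G(d), 18.1 kcal/mol at B3LYP-D3(BJ)/def2-TZVP, 21.1 kcal/mol at PBE0-D3(BJ)/def2-TZVP and 25.7 kcal/mol at M06-2X/def2-TZVP. The blind forecast of 26.0 kcal/mol for the barrier in free energy (low modes after Grimme, 1 M) above the reactant at its lowest located minimum at M06-2X/def2-TZVP//B3LYP-D3(BJ)/def2-SVP in the gas phase came out 0.3 kcal/mol too high, which counts as a hit.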